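On seeing `C[C:9](=[CH:7]/N)/[N:5]=[C:3](\C)O` and its product `C[C:9]1=[N:5][C:3](C)(O)[CH:7]1N`, the forecaster thought of a chain of four atoms, C7, C9, N5 and C3, whose two ends meet. The drawn structures show what has to happen. C3-C7 forms and closes a ring of four atoms. C9-C7 drops to a single bond, C9-N5 rises to a double bond, and C3-N5 drops to a single bond. C7 carries the amino group; C3 carries a methyl group and the hydroxyl group, and in the product it has four single bonds.

The forecaster reasoned that such a closure should be costly. It argued that the two ends of the chain would have to twist out of conjugation within a very short tether, and that the small ring would have to be paid for along the whole approach. The forecaster thought that the amino group on C7 and the polarised double bond at C3 would ease the cost somewhat. Even so, the forecaster expected a high barrier from the loss of conjugation across the chain. The forecaster judged that the ring product should lie above the open chain. From this the forecaster inferred that the saddle point would come late on the path, with the new carbon-carbon bond already substantially made. The forecaster pictured the distance between the two ends as longer than a full single bond would be.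

Geometry is the place to begin with the calculation. It locates a saddle point in which the reacting atoms form a ring of four, and it gives C3-C7 at 2.15 Å at the transition state; for the closed ring it gives C3-C7 at 1.57 Å at the product end of the path. How far the four bonds have moved at that point is a question of bond orders, and here bond orders are Wiberg bond orders in the IAO basis and charges are IAO charges, at B3LYP-D3(BJ)/def2-SVP. The calculation gives a bond order of 0.46 for C3-C7 at the transition state, and C3-C7 stands at 47% of its change in bond order. Around the remainder of the ring it finds a bond order of 1.25 for C9-C7, a bond order of 1.54 for C9-N5 and a bond order of 1.23 for C3-N5. As to the course of these changes, along the path the bonds change in one stage.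

The charges at the two ends of the chain speak to the polarisation that the forecaster assumed. For the nucleophilic end the calculation gives a charge of -0.09 e on C7 at the reactant end of the path and a charge of -0.15 e on C7 at the transition state. For its partner it gives a charge of 0.36 e on C3 at the reactant end of the path and a charge of 0.35 e on C3 at the transition state.

The energies come next, and a convention is needed: energies are given in electronic energy at M06-2X/def2-TZVP//B3LYP-D3(BJ)/def2-SVP in the gas phase, unless something else is named, and a barrier is counted from the minimum at the reactant end of the path. For the position of the ring against the open chain, the calculation gives a reaction energy of 18.2 kcal/mol in electronic energy between the minima at the two ends of the path at M06-2X/def2-TZVP//B3LYP-D3(BJ)/def2-SVP in the gas phase. For the height of the saddle point three functionals can be set side by side: the same saddle point gives a barrier in electronic energy above the minimum at the reactant end of the path in the gas phase of 53.0 kcal/mol at B3LYP-D3(BJ)/def2-SVP, 51.7 kcal/mol at ωB97M-V/def2-TZVP and 54.1 kcal/mol at M06-2X/def2-TZVP.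

What remains is the comparison, item by item. On the distance between the two closing carbons: the blind forecast of 2.05 Å for C3-C7 at the transition state came out 0.10 Å too short, which counts as a hit. On the place of the saddle point along the path: the blind forecast that the transition state would be late does not hold: the saddle point is central. On the barrier: the blind forecast of 40.0 kcal/mol for the barrier in electronic energy above the minimum at the reactant end of the path at M06-2X/def2-TZVP//B3LYP-D3(BJ)/def2-SVP in the gas phase came out 14.1 kcal/mol too low.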